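The bonds to be made and broken stand in the labelled reaction `COC(OC)[CH2:2][CH2:4][O:5][CH:7]=[O:1]>>COC(OC)[CH:2]=[CH2:4].[O:5]=[CH:7][OH:1]`: H2-O1 forms, while H2-C2 and C4-O5 break. As drawn, from left to right, this step is an ester pyrolysis (syn elimination of an acid from a carboxylic or carbonic ester). The reactant, `COC([CH2:2][CH2:4][O:5][CH:7]=[O:1])OC`, is a formate ester built on a three-carbon chain. O5 is the ester oxygen that links C4 to the formyl carbon C7; O1 is the carbonyl oxygen on C7, and C7 also carries one hydrogen. C4 is a methylene carbon bearing O5 and C2. C2 is a methylene carbon too: it carries H2, one further hydrogen and the unlabelled acetal carbon. That acetal carbon bears two methoxy groups and one hydrogen, and it keeps all of these in the drawn product. H2 therefore passes from a carbon of the chain to the carbonyl oxygen of the same molecule. At the saddle point the reacting atoms form a ring of six atoms, running H2, C2, C4, O5, C7, O1 and back to H2. Of the bonds that remain, C2-C4 rises to a double bond, O5-C7 rises to a double bond, and C7-O1 drops to a single bond. The new alkene `[CH2:4]=[CH:2]C(OC)OC` has a methylene end at C4, and C2 now bears one hydrogen and the acetal carbon. The other product, formic acid `[O:5]=[CH:7][OH:1]`, has a new hydroxyl group in which O1 bears the former H2, and O5 is now its carbonyl oxygen. Electronic energies in the gas phase, barriers from the reactant at its lowest located minimum; both levels on geometries from B3LYP-D3(BJ)/def2-SVP. From B3LYP-D3(BJ)/def2-SVP to ωB97M-V/def2-TZVP this step's barrier goes from 47.6 kcal/mol to 51.5 kcal/mol: by +3.9 kcal/mol. For that change the class's median is +4.6 kcal/mol over 151 steps computed alike; eight of ten lie between +3.5 kcal/mol and +6.4 kcal/mol; this step lies inside that span. Add the class's median to a barrier at B3LYP-D3(BJ)/def2-SVP: in eight of ten or more of these steps the sum lay within 1.8 kcal/mol of the barrier at ωB97M-V/def2-TZVP; on a next step of the class allow for as much. On this step itself 47.6 kcal/mol with the median added gives 52.2 kcal/mol, 0.7 kcal/mol from the 51.5 kcal/mol at ωB97M-V/def2-TZVP: within that allowance; with nothing added the two barriers lie 3.9 kcal/mol apart; this step is one of the 151 steps counted.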